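How far have the four reacting bonds travelled at the transition state of `c1coc([Se:4]c2ncco2)n1.C[C:3](=[O:9])[O:6][OH:5]>>c1coc([Se:4](c2ncco2)=[O:5])n1.C[C:3]([OH:9])=[O:6]`, and how much energy does that point cost?

The step drawn here, read from left to right, is an oxidation of a selenide to the selenoxide by a peracid.

Partner A is `c1coc([Se:4]c2ncco2)n1`, which bears Se4, and partner B is `C[C:3](=[O:9])[O:6][OH:5]`, which bears H5, C3, O5, O6 and O9.

In partner A, Se4 carries two five-membered rings, and each ring is joined to it through the carbon that lies between a ring oxygen and a ring nitrogen. In partner B, C3 bears a methyl group, O9 and O6, and the chain runs on from O6 to O5 and then to H5. The new bonds are Se4-O5 and H5-O9. O5-H5 and O5-O6 break. In the drawn structures, O6-C3 rises to a double bond and C3-O9 drops to a single bond.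

Two questions arise from this drawing. Which partner gives electrons to the other? And do the bonds at O5 change at one pace, or does the transfer of H5 keep its own time?

The frontier orbitals bear on the direction of electron flow: the gap from the HOMO of partner B to the LUMO of partner A at B3LYP-D3(BJ)/def2-SVP, 6.8 eV, is larger than the gap from the HOMO of partner A to the LUMO of partner B at B3LYP-D3(BJ)/def2-SVP, 5.9 eV. The charges are IAO charges and the bond orders are of Wiberg's kind, in the IAO basis, at B3LYP-D3(BJ)/def2-SVP. Partner A has given up 0.49 e of charge at the transition state. The charge appears at selenium, with 0.33 e on Se4 at the reactant end of the path and 0.70 e on Se4 at the transition state. Within partner B, one site to compare is the oxygen bound to C3, with -0.16 e on O6 at the reactant end of the path and -0.36 e on O6 at the transition state.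

Now the geometry. The two bonds that must break begin with an O5-H5 distance of 0.99 Å at the reactant end of the path and an O5-O6 distance of 1.43 Å. The optimised saddle point has Se4-O5 at 2.14 Å and H5-O9 at 1.59 Å and O5-H5 at 1.02 Å and O5-O6 at 1.89 Å at the transition state.

Bond orders give the progress of each change. For the heavy atoms, Se4-O5 has made 42% of its change in bond order, and O5-O6 has made 54% of its change in bond order. For the transfer of H5, H5-O9 has made 17% of its change in bond order, and O5-H5 has made 14% of its change in bond order. In the computed sequence, along the path O5-H5 lags behind O5-O6, and along the path Se4-O5 changes before H5-O9. Meanwhile, along the path H5-O9 and O5-H5 change together. On average the four forming and breaking bonds stand at 32% of their change in bond order at the transition state, and the transition state is early. The path has a single stage.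

That leaves the energy: how high is this point, and where does the step end? What follows is electronic energy at ωB97M-V/def2-TZVP on geometries from B3LYP-D3(BJ)/def2-SVP in the gas phase, with each barrier counted from the complex of the two partners, wherever nothing else is named. The calculation gives a barrier that comes to 27.9 kcal/mol above the complex of the two partners, in electronic energy at ωB97M-V/def2-TZVP//B3LYP-D3(BJ)/def2-SVP in the gas phase. Beyond the saddle point, the computed path closes with a reaction energy that comes to -28.1 kcal/mol between the minima at the two ends of the path, in electronic energy at ωB97M-V/def2-TZVP//B3LYP-D3(BJ)/def2-SVP in the gas phase.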